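Question: what number is meant by the barrier of the cycloaddition `COC(=O)C[N+:7](=[CH2:1])[O-:3].NC(=O)[CH:2]=[CH2:8]>>COC(=O)C[N:7]1[CH2:1][CH2:8][C@H:2](C(N)=O)[O:3]1`, and by what amount does it move with the kind of energy quoted?

Two bonds have to be made: C1-C8 forms between the methylene carbon of `[CH2:1]=[N+:7]([O-:3])CC(=O)OC` and the unsubstituted alkene end of `[CH2:8]=[CH:2]C(N)=O`, and O3-C2 forms between the oxide oxygen and the alkene carbon that bears the amide group. In the same step C1-N7 drops to a single bond, and C8-C2 drops to a single bond. The product `COC(=O)C[N:7]1[CH2:1][CH2:8][C@H:2](C(N)=O)[O:3]1` holds a five-membered ring built from C1, C8, C2, O3 and N7. At the saddle point the reacting atoms form a ring of five atoms, in the endo arrangement, with the amide carbonyl group s-cis to the reacting C8-C2 double bond.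

How high is this one saddle point, and which quantity is being quoted each time? A convention comes before any value: what follows is electronic energy at ωB97M-V/def2-TZVP on geometries from B3LYP-D3(BJ)/def2-SVP in the gas phase wherever nothing else is named, with each barrier counted from the separated molecules.

On that footing the computed result is a 4.1 kcal/mol barrier in electronic energy above the separated molecules at ωB97M-V/def2-TZVP//B3LYP-D3(BJ)/def2-SVP in the gas phase. This is the bare starting value of the series.

The vibrational ground state is taken in next: going from electronic energy to electronic energy with zero-point energy at B3LYP-D3(BJ)/def2-SVP in the gas phase raises the barrier, counted from the separated molecules, by 2.1 kcal/mol. The thermal correction is counted from the same bare value: going from electronic energy to enthalpy at B3LYP-D3(BJ)/def2-SVP in the gas phase raises the barrier, counted from the separated molecules, by 1.1 kcal/mol. With it the optimised structures yield a 5.2 kcal/mol barrier in enthalpy above the separated molecules at ωB97M-V/def2-TZVP//B3LYP-D3(BJ)/def2-SVP in the gas phase.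

What happens when two separate molecules become one saddle point and the free energy is taken? In the harmonic treatment, going from electronic energy to free energy (harmonic, 1 atm) at B3LYP-D3(BJ)/def2-SVP in the gas phase raises the barrier, counted from the separated molecules, by 16.4 kcal/mol. The saddle point then stands at a 20.5 kcal/mol barrier in free energy (harmonic, 1 atm) above the separated molecules at ωB97M-V/def2-TZVP//B3LYP-D3(BJ)/def2-SVP in the gas phase.

The standard state is a matter of bookkeeping. For a free energy of dissolved species the standard state is a fixed reference concentration of each species, in place of the fixed reference pressure used for a gas. Quoted for that concentration, the calculation finds an 18.6 kcal/mol barrier in free energy (harmonic, 1 M) above the separated molecules at ωB97M-V/def2-TZVP//B3LYP-D3(BJ)/def2-SVP in the gas phase.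

Does the treatment of the low modes matter for this saddle point? With them handled after Grimme, the climb comes out as a 20.5 kcal/mol barrier in free energy (low modes after Grimme, 1 atm) above the separated molecules at ωB97M-V/def2-TZVP//B3LYP-D3(BJ)/def2-SVP in the gas phase.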